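A: Start from the drawing, `C=C[C:5](=[O:4])[N:9](N)[CH2:8][OH:2]`. N9 carries three things: an amino group, the acyl carbon C5 and the methylene C8. C5 bears a vinyl group and the carbonyl oxygen O4. C8 bears the hydroxyl oxygen O2, and O2 bears H2.

B: And the products?

A: `[O:2]=[CH2:8]` and `C=C/[C:5]([OH:4])=[N:9]/N`. O2-H2 breaks, O4-H2 forms and C8-N9 breaks. C8-O2 rises to a double bond, N9-C5 rises to a double bond, and C5-O4 drops to a single bond. The reacting atoms O2, H2, O4, C5, N9 and C8 make a ring of six atoms in the transition state.

B: What would one say from the structures alone?

A: A forecaster who saw only the structures reasoned that H2 is light and moves between two oxygens of like basicity. It expected O4-H2 to be made by the transition state, with the cleavage of C8-N9 expected to come afterwards on the way to the products. The forecaster thought the amino group on N9 should help the nitrogen lone pair push toward C5 as C8 leaves. It expected the products to lie above the reactant, so the transition state should sit toward the product side. The forecaster pictured one continuous motion over one saddle point, so it expected a path in one stage. For the height, the forecaster reasoned that a hydrogen shift through a ring of six atoms which also cuts a carbon-nitrogen single bond should cost more than a plain tautomerization, and that the medium would give no help.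

B: Then walk the path. Conventions before anything else.

A: For everything below, the level is B3LYP-D3(BJ)/def2-SVP in the gas phase and the energies are given in electronic energy, unless something else is named; a barrier is counted from the minimum at the reactant end of the path. Also, bond orders are Wiberg bond orders in the IAO basis.

B: Pick a point in the opening part of the stretch and compare the methylene-nitrogen link with the two bonds to H2.

A: 25% into the stretch of the path in which the bonds change, the electronic energy at B3LYP-D3(BJ)/def2-SVP in the gas phase stands at 27.6 kcal/mol above the minimum at the reactant end of the path; O4-H2 is 1.90 Å long (bond order 0.06), O2-H2 is 0.98 Å long (0.79), C8-N9 is 1.74 Å long (0.72).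

B: Now look at the same three bonds near the top of the profile.

A: 74% into that stretch the energy stands at 38.4 kcal/mol; O4-H2 is 1.41 Å long (bond order 0.28), O2-H2 is 1.10 Å long (0.57), C8-N9 is 2.29 Å long (0.26).

B: Where exactly is the saddle point?

A: The calculation answers that the transition state lies at 73% of the stretch of the path in which the bonds change.

B: Which of the bonds is further on there?

A: C8-N9 is further along than O4-H2 at the transition state. For the two bonds to H2, at the transition state, O2-H2 and O4-H2 are about equally far along.

B: Can the sequence be pinned to places on the path?

A: Yes: C8-N9 reaches half of its change at 47% of the stretch of the path in which the bonds change, while O4-H2 reaches half of its change at 78% of that stretch. On the sequence: the blind forecast that O4-H2 would change before C8-N9 along the path does not hold: along the path O4-H2 lags behind C8-N9.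

B: And the position of the saddle point?

A: On the position: the forecast that the transition state would be late does not hold: judged by how far the bond changes have come, the transition state is central.

B: Does any pause appear between the cleavage and the hydrogen shift?

A: On the shape of the path: the forecast that the path would run in one stage holds: the path has a single stage.

B: That leaves the height.

A: The calculation gives a barrier of 38.4 kcal/mol in electronic energy above the minimum at the reactant end of the path at B3LYP-D3(BJ)/def2-SVP in the gas phase. A second treatment on the same geometry gives a barrier of 44.5 kcal/mol in electronic energy above the minimum at the reactant end of the path at ωB97M-V/def2-TZVP//B3LYP-D3(BJ)/def2-SVP in the gas phase.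

B: And against the estimate from the structures?

A: On the height: the blind forecast of 35.0 kcal/mol for the barrier in electronic energy above the minimum at the reactant end of the path at B3LYP-D3(BJ)/def2-SVP in the gas phase came out 3.4 kcal/mol too low.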